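The bonds to be made and broken stand by their atom labels in the drawn reaction: `C[CH:7]1N(O)[C:1]1(C)[NH2:9].[O:2]=[CH2:3]>>[H]/[N:9]=[C:1](/C)N(O)[CH:7](C)[CH2:3][OH:2]`. This step is classed by the bonds that change in it: a carbon-carbon bond forms, a hydrogen-oxygen bond forms, a carbon-carbon bond breaks, a hydrogen-nitrogen bond breaks, a carbon-nitrogen single bond becomes a double bond and a carbon-oxygen double bond becomes a single bond; the other members are steps that start from two molecules, taken from a public data set and computed anew, that share this pattern. Membership goes by the changing bonds and by which of them share an atom, not by what else the molecules bear; the largest member has 10 non-hydrogen atoms.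

C7-C3 and O2-H9 are the two bonds to make, and C7-C1 and N9-H9 are the two to break. One molecule, `C[CH:7]1N(O)[C:1]1(C)[NH2:9]`, is an aziridine: a three-membered ring of C7, C1 and a nitrogen that carries a hydroxyl group. C7-C1 is the ring bond between the two carbons. C7 bears a methyl group and one hydrogen. C1 bears a methyl group and an amino group, whose nitrogen is N9 and which has H9 as one of its two hydrogens. The other molecule, `[CH2:3]=[O:2]`, is formaldehyde, with C3 as its carbon and O2 as its oxygen. In the same step, C3-O2 drops to a single bond and C1-N9 rises to a double bond. At the saddle point the reacting atoms C1, C7, C3, O2, H9 and N9 form a ring of six atoms. The product is an open chain: the three-membered ring is gone, C7 now bears a hydroxymethyl arm made of C3 and O2, and C1 now bears N9 as an imine nitrogen with one hydrogen on it.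

Both barriers are electronic energies in the gas phase, counted from the separated molecules, on geometries from B3LYP-D3(BJ)/def2-SVP. Between B3LYP/def2-SVP and B3LYP-D3(BJ)/def2-SVP this step's barrier moves by -6.3 kcal/mol: from 28.7 kcal/mol to 22.4 kcal/mol. That move has a median of -7.1 kcal/mol in its class (98 steps computed alike) and runs from -8.4 kcal/mol to -5.4 kcal/mol in eight of ten: this step lies inside that span. For a next step of this class computed alike, add the class's median to its barrier at B3LYP/def2-SVP and allow 1.7 kcal/mol either way for the barrier at B3LYP-D3(BJ)/def2-SVP: in the class itself that held for eight of ten or more of the steps. Left as it stands, this step's 28.7 kcal/mol at B3LYP/def2-SVP lies 6.3 kcal/mol from its barrier at B3LYP-D3(BJ)/def2-SVP; the class's median added gives a sum of 21.6 kcal/mol, 0.8 kcal/mol away: within the allowance. The 98 steps counted include this step.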